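How far along its path does the saddle point of this step lie, and does the step go with its class?

Let us begin with the groups at the reacting atoms in `N#CC[C@H:2]1[CH:3]=[CH:6][CH2:7][S@@:1](=O)[O:8]1>>N#CC/[CH:2]=[CH:3]\[CH:6]=[CH2:7].O=[S:1]=[O:8]`. On the left stands a ring of six atoms: going around it we meet S1, O8, C2, C3, C6 and C7, and C7 closes back onto S1. C2 bears a cyanomethyl group and one hydrogen, and it is bonded to O8 and to C3. The cyano group therefore stands one carbon away from C2, on the methylene carbon of that side chain. C3 and C6 share the double bond of the ring, and each holds one hydrogen. C7 is a methylene carbon between C6 and S1, bearing two hydrogens and no other group. S1 is bonded to C7 and to the ring oxygen O8, and it carries an oxygen outside the ring, drawn with a double bond. On the right stand two molecules: an open chain with C2, C3, C6 and C7 in a row, and sulfur dioxide, made of S1, O8 and the oxygen from outside the ring.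

As drawn, from left to right, this step is a retro-hetero-Diels-Alder loss of sulfur dioxide from a sultine to a diene.

Now the account of the bonds, atom by atom. Two bonds break: C7-S1 and C2-O8. These are the two links that hold the sulfur and its ring oxygen to the carbon chain, so the ring opens on both sides of that unit and two molecules leave the step. C3-C2 rises to a double bond, and C7-C6 rises to a double bond. C6-C3 drops to a single bond. The chain is then a diene, with a double bond at each end and a single bond between them. O8-S1 rises to a double bond. The double bond at C2 is drawn cis, with the cyanomethyl group and C6 on the same side, and C7 is now a bare methylene end. The cyano group and its methylene carbon are drawn alike on both sides. At the saddle point the reacting atoms form a ring of six atoms, and the shape is exo. How far have C7-S1 and C2-O8 come at that point, and how high is the climb to it?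

Energies are electronic, at B3LYP-D3(BJ)/def2-SVP in the gas phase, counted from the minimum at the reactant end of the path; how far a bond has come means the share made of its change in Wiberg bond order between the path's two ends. The barrier comes to 23.4 kcal/mol, the reaction energy to +7.3 kcal/mol. The saddle point has C7-S1 at 2.31 Å (bond order 0.42) and C2-O8 at 1.97 Å (bond order 0.40). On the mean the two breaking bonds have come 54% of their way at the saddle point; the 276 steps of its class computed alike show a median of 55%, eight of ten between 53% and 57%: this step lies at the lower edge of that span, within a point of its end. Halved at the median of their reaction energies, +7.3 kcal/mol, these steps show a median of 54% at the saddle points of the less uphill half and of 56% in the other half: in this class the bonds have come less far at the saddle points of the less uphill steps; this step is of the less uphill half. Three classes computed alike, in the order of their median reaction energies, each with that median and with the median of how far the bonds have come at its saddle points: a Curtius rearrangement, 223 steps: -47.6 kcal/mol, 34%; a 1,3-dipolar cycloaddition of an azimine to an alkene, 227 steps: -29.2 kcal/mol, 38%; this step's class, 276 steps: +7.3 kcal/mol, 55%. A next step of this step's class has 2 points to allow for around the class's median: eight of ten or more of its steps keep within that; less far the less uphill that next step is. At the more reliable ωB97M-V/def2-TZVP the median reaction energy for the Curtius rearrangement would be about -56 kcal/mol in place of -47.6 kcal/mol.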